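What barrier does the step `N/[C:2](=[CH:4]/[NH2:7])[CH:6](N)[CH3:9]>>[H]/[N:7]=[CH:4]/[C:2](N)=[CH:6]/N.[CH4:9]` have at each of three levels of theory?

C9-H7 has to form, while N7-H7 and C9-C6 have to break. H7 leaves N7 and ends on the methyl carbon C9, and C9 parts from C6. The chain N7, C4, C2, C6 then takes up a new bonding pattern: C4-N7 rises to a double bond, C4-C2 drops to a single bond, and C2-C6 rises to a double bond. One molecule gives two: the chain with its two amino groups, and methane. At the saddle point the reacting atoms H7, N7, C4, C2, C6 and C9 form a ring of six atoms. This saddle point and the minima on both sides of it were optimised at B3LYP-D3(BJ)/def2-SVP, and the other two levels, M06-2X/def2-TZVP and ωB97M-V/def2-TZVP, are single points on those structures.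

Three questions stay open. How high is the barrier at the level of the optimisation? What do the two single-point levels give for this saddle point? And how far does each of them stand from the first value?

Energies are given in electronic energy at B3LYP-D3(BJ)/def2-SVP in the gas phase, unless something else is named, and a barrier is counted from the minimum at the reactant end of the path. For the transfer of H7 and the break of C9-C6, the calculation arrives at a 47.6 kcal/mol barrier in electronic energy above the minimum at the reactant end of the path at B3LYP-D3(BJ)/def2-SVP in the gas phase. Taking the single points one functional after another, the first entry is a 55.8 kcal/mol barrier in electronic energy above the minimum at the reactant end of the path at M06-2X/def2-TZVP//B3LYP-D3(BJ)/def2-SVP in the gas phase. Next comes a 56.1 kcal/mol barrier in electronic energy above the minimum at the reactant end of the path at ωB97M-V/def2-TZVP//B3LYP-D3(BJ)/def2-SVP in the gas phase.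

Now the two ends of the step. What separates the reactant from the two products? The optimised minima give a 4.0 kcal/mol reaction energy in electronic energy between the minima at the two ends of the path at B3LYP-D3(BJ)/def2-SVP in the gas phase. Next stands an 8.0 kcal/mol reaction energy in electronic energy between the minima at the two ends of the path at M06-2X/def2-TZVP//B3LYP-D3(BJ)/def2-SVP in the gas phase. The third entry is a 7.3 kcal/mol reaction energy in electronic energy between the minima at the two ends of the path at ωB97M-V/def2-TZVP//B3LYP-D3(BJ)/def2-SVP in the gas phase.

What remains is the distance of each single-point barrier from the first value, in the same order. In electronic energy in the gas phase, the change from B3LYP-D3(BJ)/def2-SVP to M06-2X/def2-TZVP//B3LYP-D3(BJ)/def2-SVP raises the barrier, counted from the minimum at the reactant end of the path, by 8.2 kcal/mol. The second single point completes the account: in electronic energy in the gas phase, the change from B3LYP-D3(BJ)/def2-SVP to ωB97M-V/def2-TZVP//B3LYP-D3(BJ)/def2-SVP raises the barrier, counted from the minimum at the reactant end of the path, by 8.5 kcal/mol.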